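Start with the bonds you have to make and break, atom label by atom label, in `C[CH-:1]/[NH+:5]=[CH:9]/N.[CH4:6]>>C[CH:1]([NH:5][CH2:9]N)[CH3:6]`. The bonds that change in this step: a carbon-carbon bond forms, a carbon-hydrogen bond forms, a carbon-hydrogen bond breaks and a carbon-nitrogen double bond becomes a single bond; the members of its class, steps that start from two molecules, drawn from a public data set and recomputed here, share this pattern. The class takes in which changing bonds share an atom and leaves out all else in a structure; in size the members go up to 10 non-hydrogen atoms. What are you looking at? The left-hand molecule is an open chain of five heavy atoms. A methyl group sits on C1, and C1 also carries one hydrogen and a formal negative charge. N5 is joined to C1 by a single bond, carries one hydrogen and a formal positive charge, and has a double bond to C9. C9 carries one hydrogen and an amino group. The partner is methane: C6 with four hydrogens, one of them H6. Which bonds do you make? C1-C6 and C9-H6 are the new bonds. Which do you break? C6-H6 breaks, and H6 passes from C6 to C9. C9-N5 drops to a single bond. At the saddle point the reacting atoms C1, C6, H6, C9 and N5 form a ring of five atoms. And the product? C1 now bears two methyl groups, and its formal charge is gone, as is that on N5, now a neutral amine nitrogen. C9 is now a methylene carbon between N5 and the amino group. Geometries from B3LYP-D3(BJ)/def2-SVP; on them electronic energies in the gas phase, barriers from the separated molecules. This step's barrier reads 41.6 kcal/mol at B3LYP/def2-SVP and 37.1 kcal/mol at B3LYP-D3(BJ)/def2-SVP, a move by -4.5 kcal/mol. For that change the class's median is -5.6 kcal/mol over 78 steps computed alike; eight of ten lie between -7.5 kcal/mol and -4.2 kcal/mol; this step lies inside that span. The barrier at B3LYP-D3(BJ)/def2-SVP of a next step computed alike is estimated by its barrier at B3LYP/def2-SVP with the class's median added, give or take 1.9 kcal/mol: it held in eight of ten or more of these steps. This step's own barriers, 41.6 kcal/mol at B3LYP/def2-SVP and 37.1 kcal/mol at B3LYP-D3(BJ)/def2-SVP, differ by 4.5 kcal/mol; the class's median added gives a sum of 36.0 kcal/mol, 1.1 kcal/mol away: within the allowance. This step belongs to the 78 steps counted.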